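In `C[O:7][CH:3](C)[C:1](C)(N)[CH2:9]N>>C[O:7][C:1](C)(N)[CH:3](C)[CH2:9]N`, the bonds C3-C9 and C1-O7 have to be made and the bonds C1-C9 and C3-O7 have to be broken. The bonds that change in this step: a carbon-carbon bond forms, a carbon-oxygen bond forms, a carbon-carbon bond breaks and a carbon-oxygen bond breaks; the members of its class, steps that start from one molecule, drawn from two public data sets and recomputed here, share this pattern. In the steps of one class the same bonds change and the same ones share an atom; the members have at most 10 non-hydrogen atoms. The reactant is an open-chain ether and diamine. Its oxygen O7 carries a methyl group and is bonded to C3, a carbon that also bears one hydrogen and a methyl group. C3 is bonded to C1, a carbon with four non-hydrogen neighbours: C3, C9, a methyl group and an amino group. C9 is a methylene carbon with a second amino group as its other substituent. The methoxy group on C3 and the aminomethyl group on C1 are the two units that exchange carbons in this step. At the saddle point, C1, C3, O7 and C9 are the reacting atoms and form a ring of four atoms. In the product, C1 bears the methoxy group beside its methyl and amino groups, one carbon now holding both oxygen and nitrogen. C3 bears the aminomethyl group beside its hydrogen and methyl group, and C9 is now bonded to a carbon with one hydrogen. In this class one molecule passes through the saddle point; level, geometries and harmonic frequencies: B3LYP-D3(BJ)/def2-SVP, gas phase; both barriers count from the minimum at the reactant end of the path. To the electronic barrier is added the change in zero-point energy, the energy that a molecule's vibrations keep even at absolute zero. With zero-point energy the barrier of this step reads 72.4 kcal/mol, in electronic energy 77.5 kcal/mol: they differ by the correction, -5.1 kcal/mol. Among 92 steps of this class the correction runs from -5.2 kcal/mol to -3.1 kcal/mol in four cases of five, with -4.3 kcal/mol as its median; the step told here lies inside that range. With only the electronic barrier of a further step in hand: take off 4.3 kcal/mol, keep 1.2 kcal/mol as margin; at least four of five counted steps lay inside. The rule's answer for this step is 73.2 kcal/mol, the calculated barrier 72.4 kcal/mol; they part by 0.8 kcal/mol: inside the margin. This step's electronic barrier is better taken from ωB97M-V/def2-TZVP, which on the same geometries gives 84.8 kcal/mol.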